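`C1CC1[C:3]1=[CH:8][CH:7]=[CH:6][C@@H:1]1[SiH3:2]>>C1CC1[C:3]1([SiH3:2])[CH:1]=[CH:6][CH:7]=[CH:8]1`

`CO[C:3]1=[CH:8][CH:7]=[CH:6][C@@H:1]1[SiH3:2]>>CO[C:3]1([SiH3:2])[CH:8]=[CH:7][CH:6]=[CH:1]1`

Read from left to right, both reactions drawn here are of one class: each is a [1,5]-sigmatropic shift of a silyl group around a cyclopentadiene ring.

What stays the same in the cyclopropyl member and the methoxy member is the ring and the silyl group. Each reactant is a cyclopentadiene whose five ring carbons run C1, C6, C7, C8, C3 and back to C1. C1 is the one saturated ring carbon, and it carries the silyl group, through Si2, and a hydrogen. In both reactions the new bond Si2-C3 forms and Si2-C1 breaks, so the silyl group passes to the neighbouring ring carbon. The double bonds change places: C3-C8 and C7-C6 drop to single bonds, while C1-C6 and C8-C7 rise to double bonds. The one change between the members is the group on C3: a cyclopropyl ring in the cyclopropyl member, a methoxy group in the methoxy member. It sits directly on C3, the atom that gains the bond to silicon. Each product is a cyclopentadiene with C3 as its saturated carbon, bearing both the silyl group and that group.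

All barriers here come from one level, B3LYP-D3(BJ)/def2-SVP, in the gas phase; the geometries come from B3LYP-D3(BJ)/def2-SVP for both kinds of energy, the harmonic frequencies from the same level; gaps of 1.0 kcal/mol or less are left uncalled; the zero of both barriers is the reactant at its lowest located minimum; the free energies are for 298.15 K, each molecule taken as an ideal gas at 1 atm. The barriers in electronic energy are 15.3 kcal/mol for the cyclopropyl member and 20.9 kcal/mol for the methoxy member: the cyclopropyl member has the lower barrier, by 5.6 kcal/mol. The cyclopropyl member's barrier stands at 16.0 kcal/mol and the methoxy member's at 21.2 kcal/mol in free energy; the gap is 5.2 kcal/mol, and the lower barrier is the cyclopropyl member's. The barriers move by +0.7 kcal/mol for the cyclopropyl member and by +0.3 kcal/mol for the methoxy member between electronic energy and free energy; the gap, the methoxy member's barrier less the cyclopropyl member's, goes from +5.6 kcal/mol to +5.2 kcal/mol: a move of 0.4 kcal/mol. Among 132 counted pairs that 107 reactions of the class form, the median size of a barrier's move is 0.5 kcal/mol, that of a gap's move 0.3 kcal/mol; 0.6 kcal/mol or less is the move of eight gaps in ten; where the gap is called in electronic energy, in 98 pairs, the order holds in free energy in 93, turns in none and is too close to call in 5; this pair is among those counted. Turning to a further pair of the class, carry the gap over from electronic energy to free energy unchanged and allow 0.6 kcal/mol, which covers eight cases of ten; against a gap's 0.3 kcal/mol, a barrier's own median move is 0.5 kcal/mol: more, but not twice as much; what is counted is what the change of the kind of energy does to a pair's gap, not the error of the harmonic treatment. This pair's own move of the gap, 0.4 kcal/mol, lies within the 0.6 kcal/mol that covers eight cases of ten; and the order stands: the lower barrier is the cyclopropyl member's in electronic energy and in free energy.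

How often such an estimate holds was counted on some computed cases of the class; for further cases it may hold less often.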